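`CCC[C:7](=O)[O:4]/[C:5](C)=[N:3]/CC>>CCC[C:7](=O)[N:3](CC)[C:5](C)=[O:4]`

`CC/[N:3]=[C:5](\C)[O:4][C:7](=O)C#N>>CC[N:3]([C:5](C)=[O:4])[C:7](=O)C#N`

The two reactions drawn here belong to one class: read from left to right, each is a Mumm rearrangement.

A single group separates the two structures: the group on C7, a propyl group in the propyl member and a cyano group in the cyano member. Everything else in the two reactants is drawn alike. Each reactant is an open-chain molecule in which O4 bridges two carbons. One of them is C7, a carbonyl carbon. The other is C5, which carries a methyl group and a double bond to N3, and N3 carries an ethyl group. In both members one bond forms and one breaks: N3-C7 forms and O4-C7 breaks. In the same step, C5-O4 rises to a double bond and C5-N3 drops to a single bond. The varied group is bonded directly to C7, the atom shared by the forming bond and the breaking bond. Each product is an imide, in which N3 is bonded to the ethyl group, to C5, now a carbonyl carbon bearing the methyl group, and to C7 with its varied group.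

Both members' barriers are counted from the reactant at its lowest located minimum; all barriers here are electronic energies in the gas phase; at 1.0 kcal/mol or less a gap counts as too close to call; one set of geometries, from B3LYP-D3(BJ)/def2-SVP, serves both levels. At B3LYP/def2-SVP the calculation gives 19.0 kcal/mol for the propyl member and 15.8 kcal/mol for the cyano member; the gap is 3.2 kcal/mol, and the lower barrier is the cyano member's. At B3LYP-D3(BJ)/def2-SVP, the propyl member has a barrier of 18.1 kcal/mol and the cyano member one of 16.0 kcal/mol; the gap is 2.1 kcal/mol, and the lower barrier is the cyano member's. Set against B3LYP/def2-SVP, B3LYP-D3(BJ)/def2-SVP moves the propyl member's barrier by -0.9 kcal/mol and the cyano member's by +0.2 kcal/mol; the gap between the two, counted as the cyano member's barrier less the propyl member's, changes from -3.2 kcal/mol to -2.1 kcal/mol, by 1.1 kcal/mol. Over 141 counted pairs, made of 117 reactions of this class, barriers move by 1.3 kcal/mol in the median, gaps by 0.6 kcal/mol, each taken without its sign; in eight of ten pairs the gap moves by 1.3 kcal/mol at most; of the 96 pairs whose gap is called at B3LYP/def2-SVP, the order at B3LYP-D3(BJ)/def2-SVP is the same in 71, the reverse in none and too close to call in 25; the count takes in this pair too. When a further pair of the class is taken up, what the gap is at B3LYP/def2-SVP serves as the estimate at B3LYP-D3(BJ)/def2-SVP, and eight of ten stay within 1.3 kcal/mol of that; the barriers themselves move at least twice as far: 1.3 kcal/mol in the median against 0.6 kcal/mol; what is counted is what the change of level does to a pair's gap, not the error of either level. The gap of this pair moves by 1.1 kcal/mol, which lies within the 1.3 kcal/mol that covers eight cases of ten; the cyano member has the lower barrier at B3LYP/def2-SVP and at B3LYP-D3(BJ)/def2-SVP alike: the order holds.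

How often such an estimate holds was counted on some computed cases of the class; for further cases it may hold less often.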